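`COC(=O)c1c([N+](=O)[O-])noc1-c1n[n:9](-[c:4]2cccc[cH:5]2)[c:7](-[c:3]2[cH:6]ccc[c:11]2[Cl:10])[cH:2]1`

Let us begin with the groups beside the bond: a benzene ring bearing chlorine sits on one end, and on the other sits a five-membered ring with a phenyl ring on its nitrogen N9. An isoxazole with an ester and a nitro group hangs on the carbon bonded to C2. We put the whole molecule on the board: `COC(=O)c1c([N+](=O)[O-])noc1-c1n[n:9](-[c:4]2cccc[cH:5]2)[c:7](-[c:3]2[cH:6]ccc[c:11]2[Cl:10])[cH:2]1`. The part that moves is the chlorine-bearing benzene ring, turning about C3-C7. The step is the passage of two joined aromatic rings through one plane. Of the four atoms beside the axis, C6 bears a hydrogen, C11 bears a chlorine, C2 bears a hydrogen and N9 bears an aryl ring. OrbMol v2 (a neural network potential) yielded both energies and geometries. We now sketch the passage itself. In the flat form C11 lines up with C2, and C6 with N9.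

The forecaster judged that the chlorine and the phenyl ring on N9 together held the moving ring well out of the pyrazole plane at the start. It stopped short of a full right angle, the forecaster reasoned, as a little conjugation and a face-to-edge contact with that phenyl ring favoured a somewhat smaller twist. This passage looked like the easier of the planar routes, with the bulky chlorine meeting only the small H2 and the small H6 facing the phenyl ring. The five-membered ring splayed its exocyclic bonds outward, and the forecaster reckoned the chlorine contact milder than in an ortho-chlorinated biphenyl once bond angles opened. On the other side, the forecaster pictured the phenyl ring on N9 swinging toward perpendicular and presenting its face to H6, which relieved much of the strain but left a further cost. Regained conjugation with the electron-poor pyrazole was thought to return a little, while the distant isoxazole ester and nitro groups hardly entered the reckoning. The net barrier, in this thinking, came out moderate.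

Now we turn to the calculation. The potential imitates ωB97M-V/def2-TZVPD. The angle between the two ring planes moves from about 65° through 0° at the transition state to about 65°. For the twist at the start the guess, 65°, equals what was computed. The torsion angle C11-C3-C7-N9 measures 180° at the saddle. At the saddle point, where C11 meets C2, Cl10···H2 is down to 2.40 Å. Where C6 passes N9, H6···C4 closes to 2.21 Å at the saddle point. The group joined through N9-C4 turns as well. C3-C7 runs from 1.48 Å at the start to 1.49 Å at the saddle point and to 1.48 Å at the end. The angle C11-C3-C7 passes from 122° at the start to 124° at the saddle point and to 122° at the end. Next we go to the energies. Barriers start from the first minimum, as gas-phase electronic energy, unless said otherwise. We read off an 8.6 kcal/mol barrier in electronic energy for this passage. The path began from a single initial conformer. For the barrier in electronic energy the guess stood at 8.5 kcal/mol, 0.1 kcal/mol too low. Beside it on the board we write 9.9 kcal/mol as the free energy of activation at 298 K (low modes treated after Grimme). The end minus the start comes to 0.1 kcal/mol in electronic energy, and the two count as level. In free energy at 298 K the end lies at 0.2 kcal/mol against the start. Only this passage was computed, not the one that brings C11 past N9.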